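How far does the barrier of this step differ from one level of theory to the next?

The bonds to be made can be read off `CC[c:9]1o[cH:5][cH:6][cH:2]1.CC(=O)OC[CH:3]=[O:4]>>CC[C@:9]12O[C@H:5]([CH:6]=[CH:2]1)[C@H:3](COC(C)=O)[O:4]2`: C5-C3 forms, joining the ring carbon C5 to the aldehyde carbon C3, and C9-O4 forms, joining the ring carbon C9, which carries the ethyl group, to the aldehyde oxygen O4. No bond is drawn as broken outright. C3-O4 drops to a single bond, C5-C6 and C2-C9 drop to single bonds, and C6-C2 rises to a double bond. The ring oxygen stays bonded to C5 and C9, and in the product it bridges them. As drawn, from left to right, this step is a hetero-Diels-Alder reaction of a diene with a heterodienophile.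

At the saddle point the reacting atoms C9, C2, C6, C5, C3 and O4 form a ring of six atoms, and the shape is endo, with the acetoxymethyl group as the reference. The saddle point and the minima on both sides were optimised at B3LYP-D3(BJ)/def2-SVP, and every other level is a single point on those geometries. Two questions stay open. What does going from the geometry's own level to each of the others do to the barrier? And how high is the barrier at each level? The level is B3LYP-D3(BJ)/def2-SVP in the gas phase, the energies are given in electronic energy and a barrier is counted from the separated molecules, unless something else is named.

Take the other levels in turn, by the names of their functionals, beginning with the shifts. In electronic energy in the gas phase, the change from B3LYP-D3(BJ)/def2-SVP to B3LYP/6-31G(d)//B3LYP-D3(BJ)/def2-SVP raises the barrier, counted from the separated molecules, by 5.9 kcal/mol. The next single point brings its own shift: in electronic energy in the gas phase, the change from B3LYP-D3(BJ)/def2-SVP to M06-2X/def2-TZVP//B3LYP-D3(BJ)/def2-SVP raises the barrier, counted from the separated molecules, by 3.7 kcal/mol. The remaining one completes the set: in electronic energy in the gas phase, the change from B3LYP-D3(BJ)/def2-SVP to ωB97X-D/def2-TZVP//B3LYP-D3(BJ)/def2-SVP raises the barrier, counted from the separated molecules, by 4.7 kcal/mol.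

That leaves the barriers themselves, in the same order. On the geometries optimised at B3LYP-D3(BJ)/def2-SVP, the saddle point's and those of the minima on both sides, the barrier in electronic energy above the separated molecules in the gas phase comes to 16.7 kcal/mol at B3LYP-D3(BJ)/def2-SVP, 22.6 kcal/mol at B3LYP/6-31G(d), 20.4 kcal/mol at M06-2X/def2-TZVP and 21.4 kcal/mol at ωB97X-D/def2-TZVP.

What about the two ends of the path, the product against the two reactants? The calculation finds a reaction energy that comes to 0.7 kcal/mol in electronic energy between the separate, relaxed molecules of the two sides at B3LYP-D3(BJ)/def2-SVP in the gas phase. Beside it stands a reaction energy that comes to 6.5 kcal/mol in electronic energy between the separate, relaxed molecules of the two sides at B3LYP/6-31G(d)//B3LYP-D3(BJ)/def2-SVP in the gas phase. Next comes a reaction energy that comes to -1.4 kcal/mol in electronic energy between the separate, relaxed molecules of the two sides at M06-2X/def2-TZVP//B3LYP-D3(BJ)/def2-SVP in the gas phase. The fourth value is a reaction energy that comes to 1.0 kcal/mol in electronic energy between the separate, relaxed molecules of the two sides at ωB97X-D/def2-TZVP//B3LYP-D3(BJ)/def2-SVP in the gas phase.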